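In `[CH:3]#[N+:9][NH-:6].C[C:4](C)=[CH:5]C#N>>C[C:4]1(C)[CH:3]=[N:9][NH:6][C@@H:5]1C#N`, a hydrogen stands on C3 and on N6 of the nitrile imine, two methyl groups stand on C4 of the alkene, and a hydrogen and a cyano group stand on C5. As drawn, from left to right, this step is a 1,3-dipolar cycloaddition of a nitrile imine to an alkene. The nitrile imine is an open chain of three atoms, C3, N9 and N6, with a triple bond C3-N9, a formal positive charge on N9 and a formal negative charge on N6. The alkene has its double bond C4-C5 next to the cyano group. The new bond C3-C4 forms at the carbon end of the chain, and the new bond N6-C5 forms at its nitrogen end. C3-N9 drops to a double bond, and C4-C5 drops to a single bond. The product `C[C:4]1(C)[CH:3]=[N:9][NH:6][C@@H:5]1C#N` is a neutral five-membered ring of C3, C4, C5, N6 and N9, with C5 drawn as a stereocentre of one configuration. As its zero a barrier has the separated molecules; one level serves throughout, B3LYP-D3(BJ)/def2-SVP, and the energies are electronic; the structures are the gas-phase ones throughout, and a solvent model is laid on them in single-point calculations. For this step the calculation gives a barrier of 5.1 kcal/mol in the gas phase and of 6.2 kcal/mol in a conductor-like polarizable continuum model of toluene: the change of medium shifts the barrier by +1.1 kcal/mol. Among the steps counted for the class, 217 in all, this change of medium moves the barrier by +1.2 kcal/mol in the median; +0.8 kcal/mol to +1.7 kcal/mol covers eight of ten steps; this step belongs to those counted and lies within that span. With a further step of the class in view, add 1.2 kcal/mol to the value in the gas phase, and the result estimates that step's barrier in the conductor-like model of toluene; the margin on that is 0.5 kcal/mol, the farthest that the span runs from its median; such a margin leaves the continuum model's own error aside. Taking this step as the case, 5.1 kcal/mol plus 1.2 kcal/mol is 6.3 kcal/mol; computed in the conductor-like model of toluene, the barrier is 6.2 kcal/mol, a distance of 0.1 kcal/mol, inside the margin; without the 1.2 kcal/mol of the rule the gap is 1.1 kcal/mol.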